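In the first partner, `C[C:9]#[C:5]O`, a triple bond joins C5 and C9: C5 carries a hydroxyl group and C9 carries a methyl group. In the second partner, `C#[C:3][C:4](C)=O`, C3 is an alkyne carbon whose triple bond ends in a carbon bearing a hydrogen. C3 is joined to C4, a carbonyl carbon that also carries a methyl group. The reaction as drawn is `C[C:9]#[C:5]O.C#[C:3][C:4](C)=O>>C#[C:3]/[C:5](O)=[C:9](/C)[C:4](C)=O`. Two bonds form, C4-C9 and C3-C5, and one breaks, C4-C3. C5-C9 is a triple bond on the left of the arrow and a double bond on the right. On the right, C5 holds the hydroxyl group and C3 with its triple bond, while C9 holds the methyl group and C4 with its carbonyl group. At the transition state the reacting atoms C3, C4, C9 and C5 form a ring of four atoms.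

From these structures the forecaster reasoned that the hydroxyl group on C5 would push electron density through the triple bond onto C9. C9 would then act as the nucleophilic end of that bond, and the carbonyl carbon C4 would act as the electrophilic site. C3 was expected to hold negative charge as C4-C3 lengthened, and C5 was expected to take on cationic character once C9 had committed. The forecaster concluded that C9 would attack C4 first and that the displaced C3 would swing onto C5 only then, so C4-C9 should change before C3-C5. The attack was expected to leave a charge-separated arrangement that the second event would relieve. The forecaster inferred that the path would run in two stages through a single saddle. It judged that the transition state would be central, since the changes at C4 should be partly advanced there while C3-C5 would still be far from made. The forecaster reasoned that a reorganisation of four atoms without a metal would cost more than a pericyclic cycloaddition of matched partners. The methyl group on C9 was expected to add to the cost of the attack on C4.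

The calculation can now be followed along the path from the reactant end. For the energies that come next, barriers are counted from the complex of the two partners; unless something else is named they are given in electronic energy, in the gas phase, at B3LYP-D3(BJ)/def2-SVP. Throughout, bond orders are Wiberg bond orders in the IAO basis and charges are IAO charges. The three contacts to inspect are C4-C9, C3-C5 and C4-C3. At 2% of the stretch of the path in which the bonds change the electronic energy at B3LYP-D3(BJ)/def2-SVP in the gas phase is 21.3 kcal/mol above the complex of the two partners, with C4-C9 at 2.20 Å (bond order 0.15), C3-C5 at 2.57 Å (0.02), C4-C3 at 1.48 Å (0.99).

Where along this stretch does the transition state stand? The transition state lies at 36% of the stretch of the path in which the bonds change. Position next: the blind forecast that the transition state would be central does not hold: judged by how far the bond changes have come, the transition state is early. How high is the saddle? The climb comes out as a barrier of 51.7 kcal/mol in electronic energy above the complex of the two partners at B3LYP-D3(BJ)/def2-SVP in the gas phase. Beside it stands a barrier of 54.5 kcal/mol in electronic energy above the complex of the two partners at ωB97M-V/def2-TZVP//B3LYP-D3(BJ)/def2-SVP in the gas phase. The blind forecast of 32.0 kcal/mol for the barrier in electronic energy above the complex of the two partners at B3LYP-D3(BJ)/def2-SVP in the gas phase lies 19.7 kcal/mol under the calculated value.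

Do the bonds change together or one after the other? C4-C9 is further along than C3-C5 at the transition state, and at the transition state, C4-C3 is less advanced than C4-C9. C4-C9 reaches half of its change at 27% of the stretch of the path in which the bonds change, and C3-C5 reaches half of its change at 46% of that stretch. C4-C3 reaches half of its change at 48% of that stretch. Along the path C4-C9 changes before C4-C3. As for the sequence, the blind forecast that C4-C9 would change before C3-C5 along the path holds: along the path C3-C5 lags behind C4-C9. The profile's shape comes next: the forecast that the path would run in two stages does not hold: the path runs in one stage.

The same three contacts deserve a second look near the close of the stretch. At 99% of the stretch of the path in which the bonds change the electronic energy at B3LYP-D3(BJ)/def2-SVP in the gas phase is 33.5 kcal/mol below the complex of the two partners, with C4-C9 at 1.51 Å (bond order 0.94), C3-C5 at 1.44 Å (1.09), C4-C3 at 2.50 Å (0.02). The point at 99% of that stretch is not the path's end: its energy stands 15.9 kcal/mol above the minimum at the product end of the path. The calculation gives a reaction energy of -49.4 kcal/mol in electronic energy between the minima at the two ends of the path at B3LYP-D3(BJ)/def2-SVP in the gas phase.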